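`C[C:7](C)=[CH:3][CH:5]=[C:6]=[N:1]N`

Let us draw the ring of atoms in which the bonds change. It has five members: N1, C6, C5, C3 and C7. In the open reactant `C[C:7](C)=[CH:3][CH:5]=[C:6]=[N:1]N` they stand as a chain. N1 carries an amino group and is doubly bonded to C6, C6 is doubly bonded to C5, C5 is joined to C3 by a single bond, and C3 is doubly bonded to C7, the carbon with the two methyl groups. The two ends of that chain are N1 and C7.

In the product `C[C:7]1(C)[N+:1](N)=[C-:6][CH:5]=[CH:3]1` those ends are joined, so a five-membered ring is closed. C7-N1 forms, and it is the only new bond. The drawing of the product puts a positive formal charge on N1 and a negative one on C6. C7-C3 drops to a single bond, and C3-C5 rises to a double bond. C5-C6 drops to a single bond. N1 keeps its amino group and C7 keeps both methyl groups.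

What do we want to know as we walk from one end to the other? How high does the energy stand along the way, and how high is the top? Where on the path does the top lie? How long is C7-N1 at each stop, and where does it reach the midpoint of its change? Does the path go through in one stage?

Two conventions go on the board. For the energies, unless something else is named, an energy here is an electronic energy at B3LYP-D3(BJ)/def2-SVP in the gas phase, and a barrier is counted from the minimum at the reactant end of the path. For the bonding, the bond orders are of Wiberg's kind, in the IAO basis.

We look at the two chain ends, N1 and C7, and ask how much bond there is between them. 25% into the stretch of the path in which the bonds change, the electronic energy at B3LYP-D3(BJ)/def2-SVP in the gas phase stands at 35.4 kcal/mol above the minimum at the reactant end of the path; C7-N1 is 2.39 Å long (bond order 0.19).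

Now the top itself. As to its place, the transition state lies at 42% of the stretch of the path in which the bonds change, and judged by how far the bond changes have come, the transition state is early. The calculation gives a 36.9 kcal/mol barrier in electronic energy above the minimum at the reactant end of the path at B3LYP-D3(BJ)/def2-SVP in the gas phase. On the same geometries it gives a 39.5 kcal/mol barrier in electronic energy above the minimum at the reactant end of the path at ωB97M-V/def2-TZVP//B3LYP-D3(BJ)/def2-SVP in the gas phase.

Next we ask about the midpoint of the new bond. The calculation finds that C7-N1 reaches half of its change at 55% of the stretch of the path in which the bonds change. On the number of stages, the path has a single stage.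

We keep our eyes on the same pair of atoms and move on toward the ring. What do the distance between the ring ends and the energy look like on the product side of the top? 74% into the stretch of the path in which the bonds change, the electronic energy at B3LYP-D3(BJ)/def2-SVP in the gas phase stands at 30.7 kcal/mol above the minimum at the reactant end of the path; C7-N1 is 1.83 Å long (bond order 0.66).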